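On seeing `C[C:9](C)(C)[C:1](=O)[NH:8][CH:2]=O` beside its products `C[C:9](C)(C)[CH:2]=O` and `[NH:8]=[C:1]=O`, the forecaster thought of a shift of a carbon substituent across a nitrogen bridge. The drawn structures fix the bookkeeping. The quaternary carbon C9 carries three methyl groups and is bonded to the acyl carbon C1. C1 is bonded to N8, and N8 to the formyl carbon C2. In the step C9-C1 breaks, C9-C2 forms and N8-C2 breaks. C2 ends as the aldehyde carbon of one product, while C1 and N8 leave in the other. Only N8 lies between C1 and C2, so the reacting atoms C9, C1, N8 and C2 close a ring of four atoms at the transition state.

The forecaster reasoned that a migration of a saturated carbon through so small a ring should be orbitally disfavoured and costly. It reasoned that a tertiary carbon should migrate more readily than a primary one, since partial cationic character was expected on C9. The forecaster judged that this help and the release of the cumulated product would leave the barrier well above that of ordinary pericyclic processes. For the geometry, the forecaster pictured the migrating carbon roughly equidistant from its old and its new partner, and both contacts were expected to be stretched beyond a single bond. The forecaster thought that the breaking C9-C1 contact should be the slightly shorter of the two, since the formyl carbon was expected to be the less developed partner. The forecaster concluded that breaking and forming would each stand near their midpoint, so that the transition state should be central.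

The geometry comes first. The new bond starts as an open contact, and the optimised saddle point has C9-C2 measuring 2.05 Å at the transition state, on the way to C9-C2 measuring 1.52 Å at the product end of the path. The blind forecast of 2.25 Å for C9-C2 at the transition state came out 0.20 Å too long. The bond to the acyl carbon begins with C9-C1 measuring 1.53 Å at the reactant end of the path, and the computed saddle point shows C9-C1 measuring 2.45 Å at the transition state. On this second distance, the forecast of 2.15 Å for C9-C1 came out 0.30 Å too short. The two distances from the migrating carbon can be set side by side: C9-C2 at the transition state, 2.05 Å, is shorter than C9-C1, 2.45 Å. The forecaster's guess that C9-C1 would be the shorter of the two does not hold. The third bond of the ring, between nitrogen and the formyl carbon, goes from N8-C2 measuring 1.38 Å at the reactant end of the path to N8-C2 measuring 1.58 Å at the transition state.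

How far each bond has come is a matter of bond orders; by bond order is meant the Wiberg bond order in the IAO basis, by charge the IAO charge, at B3LYP-D3(BJ)/def2-SVP. In the calculation C9-C2 has made 49% of its change in bond order at the transition state, and C9-C1 has made 80% of its change in bond order. The breaking of C9-C1, forecast to stand near its midpoint, has gone further than that. For the bond to nitrogen, N8-C2 has made 41% of its change in bond order. The remaining ring bond, between the nitrogen and the acyl carbon, shows an N8-C1 bond order of 1.53. Over the whole ring, on average the three forming and breaking bonds stand at 57% of their change in bond order. As to where the saddle point lies on the path, the blind forecast that the transition state would be central holds: the saddle point is central. The calculation also finds that the path has a single stage.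

The energies remain. As a convention, energies are given in electronic energy at ωB97M-V/def2-TZVP//B3LYP-D3(BJ)/def2-SVP in the gas phase, unless something else is named, and a barrier is counted from the minimum at the reactant end of the path. The products lie at a reaction energy of 13.2 kcal/mol in electronic energy between the minima at the two ends of the path at ωB97M-V/def2-TZVP//B3LYP-D3(BJ)/def2-SVP in the gas phase. The climb to the four-membered saddle point comes out as a barrier of 92.6 kcal/mol in electronic energy above the minimum at the reactant end of the path at ωB97M-V/def2-TZVP//B3LYP-D3(BJ)/def2-SVP in the gas phase. The blind forecast of 56.0 kcal/mol for the barrier in electronic energy above the minimum at the reactant end of the path at ωB97M-V/def2-TZVP//B3LYP-D3(BJ)/def2-SVP in the gas phase came out 36.6 kcal/mol too low.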